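`[CH2:2]=[NH+:6][CH2-:9].Fc1c(F)c(F)c([C:3]#[CH:4])c(F)c1F`

Both reactions start from the same three-atom chain, `[CH2:2]=[NH+:6][CH2-:9]`, with N6 between its two end carbons, C2 and C9. Both also use a terminal alkyne, whose triple bond joins C3 to C4, and C4 bears a hydrogen. The pentafluorophenyl member is drawn in full as `[CH2:2]=[NH+:6][CH2-:9].Fc1c(F)c(F)c([C:3]#[CH:4])c(F)c1F>>Fc1c(F)c(F)c([C:3]2=[CH:4][CH2:2][NH:6][CH2:9]2)c(F)c1F`. In the same step C2-C4 forms and C9-C3 forms. A five-membered ring closes through N6, the double bond between C2 and N6 becomes a single bond, and the triple bond between C3 and C4 remains in that ring as a double bond.

One thing differs: the group on C3. In one alkyne it is pentafluorophenyl, `[CH:4]#[C:3]c1c(F)c(F)c(F)c(F)c1F`, and in the other it is 3-furyl, `[CH:4]#[C:3]c1ccoc1`. This group sits directly on an atom that gains a bond: C3, the carbon of C9-C3. What does the swap do to the barrier? What does it do at C3, and what at the neighbouring C4?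

Energies come into it here, and unless something else is named, barriers are counted from the separated molecules and given in electronic energy, in the gas phase, at ωB97M-V/def2-TZVP//B3LYP-D3(BJ)/def2-SVP. Going through the pair, from the pentafluorophenyl member to the 3-furyl member the barrier in electronic energy above the separated molecules at ωB97M-V/def2-TZVP//B3LYP-D3(BJ)/def2-SVP in the gas phase goes up by 3.9 kcal/mol, from -2.2 kcal/mol to 1.7 kcal/mol.

Now the transition state of each member, where the reacting atoms form a ring of five atoms. The group stands on C3. The next bond to ask about is C9-C3. How long is it? C9-C3 at the transition state of the pentafluorophenyl member, 2.68 Å, is longer than that bond at the transition state of the 3-furyl member, 2.59 Å. For what comes next, the bond orders are of Wiberg's kind, in the IAO basis, at B3LYP-D3(BJ)/def2-SVP. How far has C9-C3 come in bond order? The share of its change in bond order that C9-C3 has made at the transition state of the pentafluorophenyl member, 10%, is smaller than that at the transition state of the 3-furyl member, 16%.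

C4 is the neighbour of C3, and C2-C4 is the other new bond. What does the swap do there? The two members are about the same in the C2-C4 distance and the share of its change in bond order that C2-C4 has made, all at the transition state. Inside each member the two distances can be set beside each other: C9-C3 at the transition state of the pentafluorophenyl member, 2.68 Å, is longer than C2-C4, 2.46 Å, and C2-C4 at the transition state of the 3-furyl member, 2.44 Å, is shorter than C9-C3, 2.59 Å. As to the place on the path, the transition state is early in both members.

And where does the step end? The reaction energy in electronic energy between the separate, relaxed molecules of the two sides at ωB97M-V/def2-TZVP//B3LYP-D3(BJ)/def2-SVP in the gas phase for the pentafluorophenyl member, -88.8 kcal/mol, and that for the 3-furyl member, -88.3 kcal/mol, are about the same.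

Does the barrier go along with the C9-C3 distance at the transition state in this pair?

In this pair the lower barrier in electronic energy above the separated molecules at ωB97M-V/def2-TZVP//B3LYP-D3(BJ)/def2-SVP in the gas phase goes with the longer C9-C3 distance at the transition state.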